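`C[C:6](C)=[C:1]=O.C1[CH:2]=[CH:5]1>>C[C:6]1(C)[C:1](=O)[C@@H:2]2C[C@H:5]12`

`C=C[C:6](C)=[C:1]=O.C1[CH:2]=[CH:5]1>>C=C[C@:6]1(C)[C:1](=O)[C@H:2]2C[C@@H:5]12`

The pair shown is made of two reactions of a single class: from left to right as drawn, a [2+2] cycloaddition of a ketene with an alkene to a cyclobutanone each time.

Both reactions have the same partner in cyclopropene, with its double bond C2-C5, and the same ketene unit, in which C6 is doubly bonded to C1 and C1 carries the oxygen. On the left-hand side of each stand two separate molecules: in the methyl member cyclopropene and a ketene with two methyl groups on C6, in the vinyl member cyclopropene and a ketene with one methyl group and one vinyl group on C6. The right-hand side of each reaction is a single molecule, a cyclobutanone fused to a three-membered ring. Its new bonds are C6-C5 and C1-C2, which close the cyclobutanone ring. C6-C1 drops to a single bond, and C2-C5 drops to a single bond, now shared by both rings. The group that changes from one member to the other is a substituent on C6: methyl in the methyl member, vinyl in the vinyl member. On either side it stands directly on C6, an atom whose bonds change; on the right-hand side C6 is the ring carbon bonded to C1 and C5.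

The four numbers rest on the structures optimised at B3LYP-D3(BJ)/def2-SVP, on which the harmonic frequencies are computed at the same level; right-hand side less left-hand side, taken between the separate, relaxed molecules of the two sides: that is either member's reaction energy; what is compared throughout is the reaction energy at B3LYP-D3(BJ)/def2-SVP in the gas phase; which member has the lower, that is the more negative, reaction energy is said only for differences above 1.0 kcal/mol; in the free energies the temperature is 298.15 K and each molecule is an ideal gas at 1 atm; where two molecules become one, the free motion of two is traded for vibration in one, and the entropy so lost puts the reaction energy in free energy above the electronic one.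

In electronic energy the reaction energy of the methyl member is -56.0 kcal/mol and that of the vinyl member -49.3 kcal/mol: the methyl member is lower in reaction energy by 6.7 kcal/mol.

The methyl member's reaction energy in free energy amounts to -38.5 kcal/mol, the vinyl member's to -32.4 kcal/mol: a difference of 6.1 kcal/mol, and the methyl member lies lower.

The difference, the vinyl member's reaction energy less the methyl member's, is itself a reaction energy: that of a formal exchange, the vinyl member's reaction run forwards and the methyl member's run backwards.

As the kind of energy changes, the methyl member's reaction energy shifts by +17.5 kcal/mol, the vinyl member's by +16.9 kcal/mol; that takes the difference from +6.7 kcal/mol to +6.1 kcal/mol: a change of 0.6 kcal/mol.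

In this class, where 45 pairs of 58 reactions are counted, a reaction energy shifts by 17.1 kcal/mol in the median, a difference by 0.4 kcal/mol (sizes only); eight in ten differences change by 0.6 kcal/mol at most; a lower member is named in electronic energy in 39 pairs; in free energy that member stays lower in 38, gives way in none, and the call is too close in 1; this pair was itself counted.

If the pair is a new one of this class, the difference in free energy can be put equal to the one in electronic energy, a rule that is off by 0.6 kcal/mol or less eight times out of ten; of the 39 ranked pairs the ranking survives in 38; for a single reaction energy the median shift is 17.1 kcal/mol, two times the difference's 0.4 kcal/mol or more; the counts compare one setting with the other and give no verdict on the harmonic treatment.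

The rule, applied to this pair, misses by 0.6 kcal/mol, within the 0.6 kcal/mol allowed; the methyl member stays the lower member, in electronic energy and in free energy.

How often such an estimate holds was counted on some computed cases of the class; for further cases it may hold less often.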